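The question asks which bonds change in this step and what margin to keep on the computed barrier of a further step of its class. The reactant `COc1cccc(/[CH:8]=[CH:7]\[CH2:5][O:9][C:1]#[N:3])c1` carries a meta-methoxyphenyl ring on the alkene carbon C8, one hydrogen on each of C8 and C7, and the methylene carbon C5 on C7; C5 bears O9, and O9 is joined to the cyano carbon C1, whose triple bond runs to N3. The product is `COc1cccc([C@@H:8]([CH:7]=[CH2:5])[N:3]=[C:1]=[O:9])c1`. As drawn, from left to right, this step is a [3,3]-sigmatropic rearrangement of an allylic cyanate or thiocyanate to an isocyanate or isothiocyanate.

The new bond N3-C8 forms at the aryl-bearing carbon, and O9-C5 breaks. C1-O9 rises to a double bond, and N3-C1 is drawn triple in the reactant and double in the product, which places C1 between two double bonds in the isocyanate group. C5-C7 rises to a double bond and C7-C8 drops to a single bond, which makes C5 the methylene end of a vinyl group on C8. C8, an alkene carbon in the reactant, is in the product a stereocentre drawn with one configuration, bearing the aryl ring, a hydrogen, N3 and C7. At the saddle point the reacting atoms form a ring of six atoms.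

Nothing was optimised in a solvent model: the gas-phase geometries are kept, and the energy in such a model is computed on them as they are; a barrier is counted from the reactant at its lowest located minimum; all barriers rest on electronic energies from B3LYP-D3(BJ)/def2-SVP. The barrier of this step is 13.5 kcal/mol in a conductor-like polarizable continuum model of acetonitrile, 13.6 kcal/mol in the SMD (solvation model based on density) continuum model of acetonitrile, a shift of +0.1 kcal/mol with the change of model. Taking the 384 counted steps of the class together, this change of model moves the barrier by -0.7 kcal/mol in the median; -1.3 kcal/mol to -0.3 kcal/mol covers eight of ten steps; this step is one of the counted; it lies above that span. As for a further step of this class, the estimate of the barrier in the SMD model of acetonitrile is the value in the conductor-like model of acetonitrile less 0.7 kcal/mol, plus or minus 0.6 kcal/mol, the farthest that the span runs from its median; the margin is as wide as the shift scatters in the class and says nothing of a model's accuracy; with 0.6 kcal/mol of margin on 0.7 kcal/mol, eight cases of ten share the sign of the shift, while its size runs from -1.3 kcal/mol to -0.3 kcal/mol. This step's barrier by the rule is 13.5 kcal/mol less 0.7 kcal/mol, which is 12.8 kcal/mol, while the SMD model of acetonitrile gives 13.6 kcal/mol; the two lie 0.8 kcal/mol apart, outside the margin; without the 0.7 kcal/mol of the rule the gap is 0.1 kcal/mol, the smaller of the two: here the 0.7 kcal/mol takes the estimate further off.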